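`[Rh+2:2]<-1<-2<-3<-4(<-[cH]5[cH]4[cH]3[cH]1[cH-]25)([O:6]C(=[O:3])C(C)(C)C)<-[n:4]1c(/N=C/C2C(=O)OC(C)(OC=2O)C)ccnc1-c1ccnc[cH:5]1`

On both sides of this step the pyrimidine stays on Rh2 through N4, the carbon ring stays over the metal, and the imine arm on the pyrimidine keeps its own ring, in which a carbon with two methyl groups lies between two oxygens, along with its hydroxyl group and its carbonyl group. The tert-butyl group of the carboxylate also stays in place. What changes sits at the pyridine ring joined to the pyrimidine, whose ring carbon C5, next to the link between the two rings, bears H5 at the start: `[Rh+2:2]<-1<-2<-3<-4(<-[cH]5[cH]4[cH]3[cH]1[cH-]25)([O:6]C(=[O:3])C(C)(C)C)<-[n:4]1c(/N=C/C2C(=O)OC(C)(OC=2O)C)ccnc1-c1ccnc[cH:5]1>>[Rh+2:2]<-1<-2<-3<-45(<-[n:4]6c(nccc6/N=C/C6=C(OC(C)(C)OC6=O)O)-c6ccnc[c:5]56)(<-[cH]5[cH]1[cH-]4[cH]2[cH]53)<-[O:6]=C([OH:3])C(C)(C)C`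

The energies and structures are those of OrbMol v2 (a neural network potential). An arrow in the drawing marks a ligand atom that lends electrons to the metal, and neighbouring carbons with arrows are held side-on as one unit. In the starting complex Rh2 bears cyclopentadienyl and pivalate, and at the start C5 is within reach of Rh2, a contact that is not drawn. As drawn, Rh2-C5 and H5-O3 form, and C5-H5 breaks. What happens here is a carbon-hydrogen cleavage at rhodium in which a bound carboxylate takes the hydrogen. At the finish a new ring runs through Rh2, N4, the carbon between the pyrimidine nitrogens, the pyridine carbon at the link, and C5. The carboxylate ends as pivalic acid, attached to Rh2 through O6.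

The drawing leaves some matters open. What charge does the whole complex carry? The system holds a single positive charge in all, with no counterion. Where does the count of the barrier begin? Opening the carboxylate chelate comes before this step and is not in the barrier.

Does C5 reach the metal in step with the departure of H5? Rh2-C5 runs from 2.51 Å through 2.21 Å at the top to 2.03 Å. C5-H5 goes from 1.09 Å at the outset to 1.27 Å at the top, and H5-O3 is 1.40 Å at the top and 0.98 Å at the finish. What path does H5 follow at the top? The angle C5-H5-O3 measures 165° at the top, and the angle O6-Rh2-C5 measures 101° at the top. How do the other contacts on the metal respond? At the outset Rh2-O6 is 2.03 Å, at the top 2.07 Å, at the finish 2.14 Å, and Rh2-N4 is 2.10 Å at all three points. At the top the angle N4-Rh2-C5 is 77°, at the finish 78°.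

What does the passage cost, and where does the finish lie? OrbMol v2 approximates ωB97M-V/def2-TZVPD, and a small network trained at this level on similar steps corrected the electronic energies. Zero-point energy is left out of the electronic energies, and a hydrogen moves in this step. Values are gas-phase electronic energy, counted from the first minimum. The step requires a climb of 5.6 kcal/mol to the saddle point. A single starting conformer lies behind the barrier. The second minimum sits 13.1 kcal/mol below the first, leaving 18.7 kcal/mol for the reverse step.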